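Start with the bonds to be made and broken in this reaction, `C[c:7]1[cH:5][cH:4]c(=O)o[cH:6]1.CO[C:1]#[C:2]C>>CO[C:1]1=[C:2](C)[C@H:6]2OC(=O)[C@@H:4]1[CH:5]=[C:7]2C`. C4-C1 has to form, C6-C2 has to form, and no bond is broken outright. What about the rest of the bonding? Write the pyranone ring with its two carbon-carbon double bonds, C4-C5 and C7-C6, and you have a row of four carbons: C4, C5, C7, C6. Each end of that row takes up a new bond. So C4-C5 drops to a single bond, C7-C6 drops to a single bond, and C5-C7 rises to a double bond. On the other partner, C1-C2 goes from a triple bond to a double bond.

Which end of the triple bond goes where? You can read that off the product, `CO[C:1]1=[C:2](C)[C@H:6]2OC(=O)[C@@H:4]1[CH:5]=[C:7]2C`. C1 carries the methoxy group and binds to C4, the ring carbon beside the carbonyl carbon. C2 carries the methyl group and binds to C6, the ring carbon beside the ring oxygen.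

And what does the new skeleton look like? Walk round C1, C2, C6, C7, C5 and C4 and you have counted a new six-membered carbon ring. C4 and C6 are now bridgeheads, and you can trace three two-atom bridges between them: C1 and C2 with their double bond, C5 and C7 with theirs, and the lactone link of carbonyl carbon and ring oxygen. The carbonyl group and the ring oxygen take no new bond to either carbon of the triple bond. The methyl group on C7 stays where it was, and so do the hydrogens on C4, C5 and C6. As drawn, C4 and C6 are the two stereocentres of the product.

So how high is the pass that leads to this skeleton? Energies are electronic, at B3LYP-D3(BJ)/def2-SVP; the barrier is counted from the complex of the two partners; each number in a solvent rests on single points at the gas-phase geometries and is set against the gas phase; 0.5 kcal/mol or less counts as about the same. For this step the calculation finds a barrier of 28.1 kcal/mol in the gas phase. For acetonitrile, the conductor-like model lowers the barrier by 0.9 kcal/mol; SMD lowers it by 0.9 kcal/mol. The methoxy group stays on C1 throughout the step. For toluene, the conductor-like model lowers the barrier by 0.5 kcal/mol; SMD lowers it by 0.7 kcal/mol: the first counts as about the same as in the gas phase. Acetonitrile and toluene leave the barrier about where the other does, 0.4 kcal/mol apart, both in the conductor-like model. The charges are IAO charges. The labelled atoms are C1 and C2, the two carbons of the triple bond, and C4, C5, C6 and C7, the four ring carbons of the pyranone that carry hydrogen or the methyl group, and the bonds that change at them are C4-C1, C6-C2, C5-C7, C4-C5, C7-C6 and C1-C2. Signs aside, the labelled atoms bear about as much charge at the transition state as at the reactant end of the path. Take 100 steps computed alike whose labelled atoms bear about as much charge, signs aside, at the transition state: acetonitrile in the conductor-like model lowers the barrier in 47 of them, leaves it about the same in 35 and raises it in 18; this step is among the 47 with the lower barrier; in SMD acetonitrile lowers this step's barrier.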